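In `C[N+:1](C)([C@@H:9](c1ccccc1)[CH:3]=[CH2:8])[O-:4]>>C[N:1](C)[O:4][CH2:8]/[CH:3]=[CH:9]\c1ccccc1`, the bond to be made is C8-O4 and the bond to be broken is C9-N1. The step drawn here, read from left to right, is a [2,3]-Meisenheimer rearrangement of an allylic amine oxide. The reactant carries two formal charges on neighbouring atoms, plus on N1 and minus on O4. Besides O4, N1 holds two methyl groups and C9. C9 is a stereocentre: it bears one hydrogen, a phenyl group, N1 and the vinyl carbon C3, and C3 is double-bonded to the terminal methylene carbon C8. In the reactant, O4 and C8 are linked only through the chain of N1, C9 and C3. The product has no formal charges. O4 stands between N1 and C8, and C8 is a methylene carbon attached to O4 and C3. C8-C3 drops to a single bond. C3-C9 rises to a double bond, drawn with C8 and the phenyl group on the same side. In the product, C9 is an alkene carbon holding the phenyl group and one hydrogen. No structure was relaxed in a solvent model: each such model acts on the gas-phase geometries as they are; every barrier here is an electronic energy at B3LYP-D3(BJ)/def2-SVP; as its zero a barrier has the reactant at its lowest located minimum. This step has a barrier of 13.9 kcal/mol in a conductor-like polarizable continuum model of acetonitrile and one of 12.9 kcal/mol in the SMD (solvation model based on density) continuum model of acetonitrile; the shift with the change of model is -1.0 kcal/mol. Looking at all 89 counted steps of this class, eight of ten shifts lie from -1.5 kcal/mol to -0.8 kcal/mol, around a median of -1.0 kcal/mol; this step is one of the counted; it lies within that span. Should a further step of the class come up, take 1.0 kcal/mol off its barrier in the conductor-like model of acetonitrile to estimate the one in the SMD model of acetonitrile, plus or minus 0.5 kcal/mol, the farthest that the span runs from its median; the margin speaks of the shift alone and leaves open whether either model is right. Put to this step, the rule gives 13.9 kcal/mol less 1.0 kcal/mol, or 12.9 kcal/mol: to the tenth the barrier computed in the SMD model of acetonitrile; with nothing taken off the gap would be 1.0 kcal/mol. On the same geometries the more reliable ωB97M-V/def2-TZVP puts this step's gas-phase barrier 11.7 kcal/mol higher than B3LYP-D3(BJ)/def2-SVP does.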